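We start at the board with the drawings. The first reaction is `CNC(C)(C)[CH2:9][OH:11]>>CNC(C)(C)[CH:9]=[O:11].[H][H]`, and the second reaction is `N[NH:5][CH2:3][NH:10][CH3:12]>>[NH:10]=[CH2:3].N[NH:5][CH3:12]`. Of the amino alcohol that sheds a hydrogen molecule and the hydrazine chain that falls apart into an imine and methylhydrazine, which has the higher barrier in electronic energy, and how far apart do the two stand in free energy?

Take the first reaction and read its reactant from the nitrogen end. A methyl group sits on a nitrogen, and that nitrogen carries one hydrogen, a secondary amine. The nitrogen is joined to a carbon that bears two methyl groups of its own and no hydrogen at all. That carbon carries the one remaining carbon of the molecule, C9, a methylene group, and C9 is bonded to O11, the oxygen of a primary alcohol. So the molecule is an amino alcohol with seven heavy atoms, and the alcohol end is the part that reacts. Two hydrogens take their names from the atoms they start on: H9 on C9 and H11 on O11. The amine nitrogen, the carbon beside it and the methyl groups carry no labels, and they stand unchanged on the right-hand side.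

Now the changes, all in the same step. C9-H9 breaks. O11-H11 breaks. H11-H9 forms, and the two atoms depart as a hydrogen molecule. C9-O11 rises to a double bond, and the primary alcohol has become an aldehyde, with C9 now the carbonyl carbon and still holding its other hydrogen. The reacting atoms form a ring of four atoms at the transition state: C9, H9, H11 and O11. At the end we have two things that were absent at the start: a carbonyl group on the carbon next to the amine, and a free molecule made of two hydrogens that began on different heavy atoms, one on carbon and one on oxygen. We can count the bonds to hydrogen in the reactant drawing: nine on the three methyl groups, two on C9, one on the nitrogen and one on O11, thirteen in all. Two of the thirteen are the ones that break, and the aldehyde keeps the other eleven.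

The second reaction has no alcohol and no carbonyl in it. Its reactant is a chain of five heavy atoms with no branch: a methyl carbon, C12, on a nitrogen, N10; then a methylene carbon, C3; then a nitrogen, N5; and at the end an amino group on N5. That makes three nitrogens, two of them joined to each other in a hydrazine unit, and C3 stands between N10 and N5, bonded to both. The molecule is a hydrazine that bears a methylaminomethyl group. N10 and N5 carry one hydrogen each, the amino group carries two, C3 carries two and C12 carries three, which gives nine bonds to hydrogen. None of these hydrogens gets a label.

The changes in this step all lie among heavy atoms. C12-N10 breaks and C12-N5 forms, so the methyl group passes from one nitrogen to the other. C3-N5 breaks, and C3-N10 rises to a double bond. The reacting atoms form a ring of four atoms at the transition state: C12, N5, C3 and N10. Two molecules stand on the right-hand side. C3 and N10 now make up methanimine, a methylene carbon doubly bonded to a nitrogen that keeps its hydrogen. C12 and N5 sit in methylhydrazine, with the amino group still on N5. All nine bonds to hydrogen appear again on the right, three in the imine and six in methylhydrazine.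

Now we lay the drawings side by side. Each has a single molecule on the left and two molecules on the right. Each reaction has two bonds that break, one bond that forms and one bond that rises to a double bond, and each passes through a ring of four atoms. Each right-hand side holds a new double bond from carbon to a heteroatom, to oxygen in one and to nitrogen in the other. The differences are just as plain. In the amino alcohol the atoms that travel are H9 and H11, which leave C9 and O11 and pair up. In the hydrazine chain the atom that travels is a carbon, C12, with its three hydrogens along. The amino alcohol has one oxygen and one nitrogen, and the chain has three nitrogens and no oxygen. The amino alcohol has a branched carbon, and the chain has none. The hydrogen molecule holds no heavy atom at all, whereas both products of the second reaction hold heavy atoms.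

With both drawings in view we can name the pairing plainly: in the first reaction a hydrogen is among the atoms whose bonds form or break, in the second reaction none is; both start from one molecule and end as more than one; the two are paired because their electronic barriers lie within 5.0 kcal/mol, their heavy atoms within three, they share no molecule and are not of one class. All barriers here stand at ωB97M-V/def2-TZVP on geometries from B3LYP-D3(BJ)/def2-SVP in the gas phase; each barrier is counted from the minimum at the reactant end of the path. Zero-point and thermal terms come from a frequency calculation at B3LYP-D3(BJ)/def2-SVP, at 298.15 K. The barrier of the first reaction, kind by kind, in kcal/mol: 89.6 (electronic energy), 83.8 (with zero-point energy), 83.7 (enthalpy), 83.9 (free energy, harmonic, 1 atm), 83.9 (free energy, low modes after Grimme, 1 M). The barrier of the second reaction, kind by kind, in kcal/mol: 86.6 (electronic energy), 83.3 (with zero-point energy), 83.2 (enthalpy), 83.8 (free energy, harmonic, 1 atm), 83.7 (free energy, low modes after Grimme, 1 M).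

Back on the board, each left-hand side is a single molecule, and the ring of four atoms at each saddle point belongs to that one molecule. From 1 atm to 1 M neither free-energy barrier moves: in each reaction one species becomes one saddle point. What is left of the last step once the standard state is set aside, 0.0 in the first reaction and -0.1 kcal/mol in the second, is the low modes' treatment after Grimme.

In electronic energy the first reaction's barrier is the higher by 3.0 kcal/mol; in free energy (low modes after Grimme, 1 M) the two lie within 1.0 kcal/mol of each other: the gap has closed to within that mark. Zero-point energy gives -2.5, the step to enthalpy 0.0, the step to free energy -0.4 and the last step +0.1 kcal/mol to the first reaction's barrier less the second's: in sum -2.8 kcal/mol, from +3.0 kcal/mol in electronic energy to +0.2 kcal/mol in free energy (low modes after Grimme, 1 M); a plus raises the first reaction's barrier against the second's. No other step moves the gap as far as zero-point energy does; among pairs of this kind (a hydrogen at the changing bonds in one reaction alone; both from one molecule to more than one) drawn as this one is, computed alike, in which one step leads at all, it is that step in 81 of every 100. Zero-point energy shifts the first reaction's barrier by -5.8 and the second reaction's by -3.3 kcal/mol; 2.5 kcal/mol lies between the two steps, and the lower one is the first reaction's.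

C9-H9 sits on the methylene carbon of the amino alcohol, next to the carbon that bears the methylamino group and the geminal methyl groups. The first reaction has thirteen modes above 2,500 cm-1 in the reactant and eleven at the saddle point; the second has nine and nine; in both the first count equals the number of bonds to hydrogen atoms; C9-H9 and O11-H11, the two bonds to hydrogen that break in the first reaction, stand beside two such modes that are missing at its saddle point; the second reaction has no bond to hydrogen that breaks and keeps every such mode.

Take the bonds to hydrogen in each drawing on one side of the board and everything else on the other: the first reaction's zero-point step has -9.9 from the modes above 2,500 cm-1 and +4.1 kcal/mol from all other modes together, the second's +0.2 and -3.5 kcal/mol: the part of the modes above 2,500 cm-1 is the lower in the first reaction, by 10.1 kcal/mol.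

Our amino alcohol gives up two of its hydrogens in one molecule, our hydrazine chain hands on a methyl group whole, and with our pair in view, the zero-point step is the lower where a hydrogen is among the atoms whose bonds form or break, as in 82 of 100 pairs of this kind; here every pair of the kind is counted, whichever step leads, and only the two zero-point steps are compared. The modes above 2,500 cm-1 are the stretches of the bonds to hydrogen; in the first reaction the two bonds to hydrogen that break have no such stretch at the saddle point, and these stretches' zero-point energy comes off the barrier; all other modes together take back 7.6 kcal/mol of the 10.1 kcal/mol that the modes above 2,500 cm-1 put between the two zero-point steps.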